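Note to self on this one step, so I can rebuild it later. As drawn, `FC(F)[C@@H:2]([CH:3]=[CH2:1])[O:4][C:6](C(Cl)(Cl)Cl)=[NH:8]>>FC(F)/[CH:2]=[CH:3]/[CH2:1][NH:8][C:6](C(Cl)(Cl)Cl)=[O:4]`. On the left, C2 carries the difluoromethyl group, the oxygen O4 and the alkene carbon C3, and C3 is double-bonded to the terminal carbon C1. O4 links C2 to C6, and C6 carries the trichloromethyl group and a double bond to the nitrogen N8. On the right, N8 is bonded to C1, C6 is double-bonded to O4, and the alkene now lies between C2 and C3, with the difluoromethyl group still on C2. So N8-C1 forms and O4-C2 breaks. C6-O4 rises to a double bond, and C2-C3 rises to a double bond. N8-C6 drops to a single bond, and C3-C1 drops to a single bond.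

The step drawn here, read from left to right, is a [3,3]-sigmatropic rearrangement of an allylic imidate to an amide (the Overman type).

The saddle point and the minima on both sides were optimised at B3LYP-D3(BJ)/def2-SVP, and at the saddle point the reacting atoms form a ring of six atoms, in a chair shape. Every other level here is a single point on those geometries. How high is the barrier at the geometry's own level? What does each single point give for the same step? And how far from the reference does each one land?

One convention for these notes: unless the sentence names something else, read every energy as electronic energy at B3LYP-D3(BJ)/def2-SVP in the gas phase and every barrier as measured from the reactant at its lowest located minimum. The optimised structures give a 31.3 kcal/mol barrier above the reactant at its lowest located minimum, in electronic energy at B3LYP-D3(BJ)/def2-SVP in the gas phase. The first single point comes out at a 29.3 kcal/mol barrier above the reactant at its lowest located minimum, in electronic energy at B3LYP-D3(BJ)/6-31G(d)//B3LYP-D3(BJ)/def2-SVP in the gas phase. The second one gives a 38.0 kcal/mol barrier above the reactant at its lowest located minimum, in electronic energy at M06-2X/6-31G(d)//B3LYP-D3(BJ)/def2-SVP in the gas phase. Moving on to the third, the calculation has a 38.0 kcal/mol barrier above the reactant at its lowest located minimum, in electronic energy at ωB97X-D/def2-SVP//B3LYP-D3(BJ)/def2-SVP in the gas phase. The fourth and final single point yields a 36.2 kcal/mol barrier above the reactant at its lowest located minimum, in electronic energy at ωB97X-D/def2-TZVP//B3LYP-D3(BJ)/def2-SVP in the gas phase.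

Now the reaction energies, with the levels taken in the same sequence. The geometry's own level has a reaction energy that comes to -19.9 kcal/mol between the reactant and the product, each at its lowest located minimum, in electronic energy at B3LYP-D3(BJ)/def2-SVP in the gas phase. Next comes a reaction energy that comes to -19.0 kcal/mol between the reactant and the product, each at its lowest located minimum, in electronic energy at B3LYP-D3(BJ)/6-31G(d)//B3LYP-D3(BJ)/def2-SVP in the gas phase. The third entry is a reaction energy that comes to -17.0 kcal/mol between the reactant and the product, each at its lowest located minimum, in electronic energy at M06-2X/6-31G(d)//B3LYP-D3(BJ)/def2-SVP in the gas phase. Then the step shows a reaction energy that comes to -21.2 kcal/mol between the reactant and the product, each at its lowest located minimum, in electronic energy at ωB97X-D/def2-SVP//B3LYP-D3(BJ)/def2-SVP in the gas phase. Closing this set, the calculation arrives at a reaction energy that comes to -20.6 kcal/mol between the reactant and the product, each at its lowest located minimum, in electronic energy at ωB97X-D/def2-TZVP//B3LYP-D3(BJ)/def2-SVP in the gas phase.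

Back to the barriers, this time as shifts from the reference, single point by single point. For the first, with B3LYP-D3(BJ)/def2-SVP as the reference, B3LYP-D3(BJ)/6-31G(d)//B3LYP-D3(BJ)/def2-SVP gives a barrier, counted from the reactant at its lowest located minimum, that is 2.0 kcal/mol lower, in electronic energy in the gas phase. For the second, with B3LYP-D3(BJ)/def2-SVP as the reference, M06-2X/6-31G(d)//B3LYP-D3(BJ)/def2-SVP gives a barrier, counted from the reactant at its lowest located minimum, that is 6.7 kcal/mol higher, in electronic energy in the gas phase. For the third, with B3LYP-D3(BJ)/def2-SVP as the reference, ωB97X-D/def2-SVP//B3LYP-D3(BJ)/def2-SVP gives a barrier, counted from the reactant at its lowest located minimum, that is 6.7 kcal/mol higher, in electronic energy in the gas phase. For the fourth, with B3LYP-D3(BJ)/def2-SVP as the reference, ωB97X-D/def2-TZVP//B3LYP-D3(BJ)/def2-SVP gives a barrier, counted from the reactant at its lowest located minimum, that is 4.9 kcal/mol higher, in electronic energy in the gas phase.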